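`C1CC[S:7]C1.[CH3:2][F:5]`

S7-C2 forms and C2-F5 breaks in `C1CC[S:7]C1.[CH3:2][F:5]>>C1CC[S+:7]([CH3:2])C1.[F-:5]`. That is my whole list of bond changes. S7 is the sulfur of a five-membered ring with four ring carbons. C2 is a methyl carbon, and F5 is the fluorine on it. On the right, S7 has three bonds to carbon and a positive charge, and F5 stands alone as an anion. I count the charges: neutral on the left, one plus and one minus on the right. The step drawn here, read from left to right, is a bimolecular alkylation of a sulfide by an alkyl halide to a sulfonium salt.

How high is the climb to the saddle point? Which number do I call the barrier? Does that number move with the kind of energy, and which way?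

I fix the convention before any energy. Unless something else is named, an energy here is an electronic energy at ωB97M-V/def2-TZVP on geometries from B3LYP-D3(BJ)/ma-def2-SVP (with p functions on hydrogen) in a conductor-like polarizable continuum model of acetonitrile, and a barrier is counted from the separated molecules; the geometries were optimised in that medium too. For this saddle point, the calculation gives a 30.3 kcal/mol barrier in electronic energy above the separated molecules at ωB97M-V/def2-TZVP//B3LYP-D3(BJ)/ma-def2-SVP (with p functions on hydrogen) in a conductor-like polarizable continuum model of acetonitrile. That is my reference. I commit to it and go one term at a time.

I take the first term. Going from electronic energy to electronic energy with zero-point energy at B3LYP-D3(BJ)/ma-def2-SVP (with p functions on hydrogen) in a conductor-like polarizable continuum model of acetonitrile moves the barrier, counted from the separated molecules, by 0.0 kcal/mol, which counts as about the same. I write down a 30.3 kcal/mol barrier in electronic energy with zero-point energy above the separated molecules at ωB97M-V/def2-TZVP//B3LYP-D3(BJ)/ma-def2-SVP (with p functions on hydrogen) in a conductor-like polarizable continuum model of acetonitrile.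

I take the second term. Going from electronic energy to enthalpy at B3LYP-D3(BJ)/ma-def2-SVP (with p functions on hydrogen) in a conductor-like polarizable continuum model of acetonitrile moves the barrier, counted from the separated molecules, by 0.1 kcal/mol, which counts as about the same. My note now holds a 30.2 kcal/mol barrier in enthalpy above the separated molecules at ωB97M-V/def2-TZVP//B3LYP-D3(BJ)/ma-def2-SVP (with p functions on hydrogen) in a conductor-like polarizable continuum model of acetonitrile.

I take the third term. Going from electronic energy to free energy (harmonic, 1 atm) at B3LYP-D3(BJ)/ma-def2-SVP (with p functions on hydrogen) in a conductor-like polarizable continuum model of acetonitrile raises the barrier, counted from the separated molecules, by 9.5 kcal/mol. I note a 39.8 kcal/mol barrier in free energy (harmonic, 1 atm) above the separated molecules at ωB97M-V/def2-TZVP//B3LYP-D3(BJ)/ma-def2-SVP (with p functions on hydrogen) in a conductor-like polarizable continuum model of acetonitrile.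

The low modes are the next switch. The treatment after Grimme gives each vibration an entropy between that of a harmonic oscillator and that of a free rotor, nearer the rotor the softer the vibration, while zero-point energy and enthalpy stay harmonic. Going from electronic energy to free energy (low modes after Grimme, 1 atm) at B3LYP-D3(BJ)/ma-def2-SVP (with p functions on hydrogen) in a conductor-like polarizable continuum model of acetonitrile raises the barrier, counted from the separated molecules, by 9.9 kcal/mol. With that treatment I have a 40.2 kcal/mol barrier in free energy (low modes after Grimme, 1 atm) above the separated molecules at ωB97M-V/def2-TZVP//B3LYP-D3(BJ)/ma-def2-SVP (with p functions on hydrogen) in a conductor-like polarizable continuum model of acetonitrile.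

One switch remains: the standard state. The harmonic entry comes out as a 37.9 kcal/mol barrier in free energy (harmonic, 1 M) above the separated molecules at ωB97M-V/def2-TZVP//B3LYP-D3(BJ)/ma-def2-SVP (with p functions on hydrogen) in a conductor-like polarizable continuum model of acetonitrile. With the low modes after Grimme, I land on a 38.3 kcal/mol barrier in free energy (low modes after Grimme, 1 M) above the separated molecules at ωB97M-V/def2-TZVP//B3LYP-D3(BJ)/ma-def2-SVP (with p functions on hydrogen) in a conductor-like polarizable continuum model of acetonitrile.

Every one of these belongs to one saddle point. Now the far end of the path. Where does the step lead?

The step has a 10.6 kcal/mol reaction energy in electronic energy between the minima at the two ends of the path at ωB97M-V/def2-TZVP//B3LYP-D3(BJ)/ma-def2-SVP (with p functions on hydrogen) in a conductor-like polarizable continuum model of acetonitrile. The same step shows a 6.0 kcal/mol reaction energy in electronic energy between the minima at the two ends of the path at B3LYP-D3(BJ)/ma-def2-SVP (with p functions on hydrogen) in a conductor-like polarizable continuum model of acetonitrile.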